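Let us start at the board with the pair as drawn: `Brc1ccc([CH2:5][OH:3])cc1.C[C:9](CF)=[O:8]>>Brc1ccc([CH:5]=[O:3])cc1.C[C@H:9](CF)[OH:8]`. On the left, C5 carries a benzene ring with bromine in the para position, and it also holds O3 and H5, while O3 holds H3. In the other molecule, C9 carries a methyl group and a fluoromethyl group and is double-bonded to O8. The step drawn here, read from left to right, is an uncatalysed transfer of two hydrogens from an alcohol to a carbonyl group. Now we read the two sides against each other. H5 leaves C5 and lands on C9, and H3 leaves O3 and lands on O8. In bond terms, H5-C9 forms, H3-O8 forms, H5-C5 breaks and O3-H3 breaks. C5-O3 rises to a double bond, and C9-O8 drops to a single bond.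

The saddle point of this step and the minima on both sides were optimised at B3LYP-D3(BJ)/def2-SVP, and every other level we meet here is a single point on those geometries. Two questions go up on the board. How high is the saddle point, and what number does each of the other levels give for it? The setting, unless another is named: electronic energy, B3LYP-D3(BJ)/def2-SVP, the gas phase, with a barrier measured from the separated molecules. First on the board goes a 16.7 kcal/mol barrier above the separated molecules, in electronic energy at B3LYP-D3(BJ)/def2-SVP in the gas phase. Beside it we write a -3.5 kcal/mol reaction energy between the separate, relaxed molecules of the two sides, in electronic energy at B3LYP-D3(BJ)/def2-SVP in the gas phase.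

What do we get if we keep the basis set and leave off the dispersion term? On those same geometries we write down a 23.1 kcal/mol barrier above the separated molecules, in electronic energy at B3LYP/def2-SVP//B3LYP-D3(BJ)/def2-SVP in the gas phase. For the step as a whole we note a -3.5 kcal/mol reaction energy between the separate, relaxed molecules of the two sides, in electronic energy at B3LYP/def2-SVP//B3LYP-D3(BJ)/def2-SVP in the gas phase. At B3LYP-D3(BJ)/def2-SVP, in electronic energy, the D3(BJ) dispersion term lowers the barrier, counted from the separated molecules, by 6.4 kcal/mol.

What about another functional on that same basis set? Here the calculation returns a 21.0 kcal/mol barrier above the separated molecules, in electronic energy at ωB97X-D/def2-SVP//B3LYP-D3(BJ)/def2-SVP in the gas phase. The two sides of the step are separated by a -2.2 kcal/mol reaction energy between the separate, relaxed molecules of the two sides, in electronic energy at ωB97X-D/def2-SVP//B3LYP-D3(BJ)/def2-SVP in the gas phase. In electronic energy in the gas phase, the change from B3LYP-D3(BJ)/def2-SVP to ωB97X-D/def2-SVP//B3LYP-D3(BJ)/def2-SVP raises the barrier, counted from the separated molecules, by 4.3 kcal/mol.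

Let us turn to a change of basis set alone, on the original functional. On the same geometries we now have a 22.0 kcal/mol barrier above the separated molecules, in electronic energy at B3LYP-D3(BJ)/def2-TZVP//B3LYP-D3(BJ)/def2-SVP in the gas phase. Under it we put a -3.3 kcal/mol reaction energy between the separate, relaxed molecules of the two sides, in electronic energy at B3LYP-D3(BJ)/def2-TZVP//B3LYP-D3(BJ)/def2-SVP in the gas phase. In electronic energy in the gas phase, the change from B3LYP-D3(BJ)/def2-SVP to B3LYP-D3(BJ)/def2-TZVP//B3LYP-D3(BJ)/def2-SVP raises the barrier, counted from the separated molecules, by 5.3 kcal/mol.

And a different functional on that triple-zeta basis set? We write down a 19.2 kcal/mol barrier above the separated molecules, in electronic energy at PBE0-D3(BJ)/def2-TZVP//B3LYP-D3(BJ)/def2-SVP in the gas phase. Its entry for the whole step is a -2.7 kcal/mol reaction energy between the separate, relaxed molecules of the two sides, in electronic energy at PBE0-D3(BJ)/def2-TZVP//B3LYP-D3(BJ)/def2-SVP in the gas phase. In electronic energy in the gas phase, the change from B3LYP-D3(BJ)/def2-SVP to PBE0-D3(BJ)/def2-TZVP//B3LYP-D3(BJ)/def2-SVP raises the barrier, counted from the separated molecules, by 2.5 kcal/mol.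

One entry remains, with both its functional and its basis set new to our board. For the saddle point we have a 23.9 kcal/mol barrier above the separated molecules, in electronic energy at M06-2X/6-31G(d)//B3LYP-D3(BJ)/def2-SVP in the gas phase. For the step we have a -3.0 kcal/mol reaction energy between the separate, relaxed molecules of the two sides, in electronic energy at M06-2X/6-31G(d)//B3LYP-D3(BJ)/def2-SVP in the gas phase. In electronic energy in the gas phase, the change from B3LYP-D3(BJ)/def2-SVP to M06-2X/6-31G(d)//B3LYP-D3(BJ)/def2-SVP raises the barrier, counted from the separated molecules, by 7.2 kcal/mol.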